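`[CH2:3]=[NH+:1][CH2-:5].C[C:6](C)=[CH:9]CC#N>>C[C:6]1(C)[CH2:3][NH:1][CH2:5][C@@H:9]1CC#N`

`[CH2:3]=[NH+:1][CH2-:5].C[C:6](C)=[CH:9]C(F)(F)F>>C[C:6]1(C)[CH2:3][NH:1][CH2:5][C@@H:9]1C(F)(F)F`

The two reactions shown share their class: either one, taken from left to right as drawn, is a 1,3-dipolar cycloaddition of an azomethine ylide to an alkene.

The single change between the two reactions is the group on C9: the cyanomethyl member has a cyanomethyl group there, the trifluoromethyl member a trifluoromethyl group. The left-hand side of each reaction holds two molecules. One is the azomethine ylide, a chain of the three atoms C3, N1 and C5, with a double bond between C3 and N1, a positive formal charge on N1 and a negative formal charge on C5. The other is an alkene with a double bond between C6 and C9; C6 bears two methyl groups, and C9 bears one hydrogen and the varied group. The right-hand side of each reaction holds one neutral molecule, a saturated ring of five atoms in the sequence C6, C3, N1, C5, C9. Two bonds form: C3-C6 and C5-C9. C3-N1 drops to a single bond, and C6-C9 drops to a single bond. On both sides of each reaction the varied group is bonded directly to C9, an atom whose bonds change. In the cyanomethyl member the bond from C9 ends at a methylene carbon, and that carbon bears the cyano group. In the trifluoromethyl member the bond from C9 ends at a carbon bearing three fluorine atoms.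

The same structures, those optimised at B3LYP-D3(BJ)/def2-SVP, are used at both levels; two reaction energies within 1.0 kcal/mol of each other are too close to call; otherwise the more negative one is named as the lower; the four reaction energies are electronic energies, computed for the gas phase; one definition serves both members: right-hand side less left-hand side, taken between the separate, relaxed molecules of the two sides.

At B3LYP-D3(BJ)/def2-SVP the cyanomethyl member shows a reaction energy of -65.0 kcal/mol, the trifluoromethyl member one of -66.6 kcal/mol; the trifluoromethyl member's reaction energy is the lower of the two, by 1.6 kcal/mol.

The cyanomethyl member's reaction energy at B3LYP-D3(BJ)/def2-TZVP amounts to -58.9 kcal/mol, the trifluoromethyl member's to -58.8 kcal/mol; the two differ by 0.1 kcal/mol: too close to call.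

Run the trifluoromethyl member's reaction forwards and the cyanomethyl member's backwards, on paper: the energy of that exchange is the trifluoromethyl member's reaction energy less the cyanomethyl member's.

The step from B3LYP-D3(BJ)/def2-SVP to B3LYP-D3(BJ)/def2-TZVP changes the reaction energy of the cyanomethyl member by +6.1 kcal/mol and that of the trifluoromethyl member by +7.8 kcal/mol; the difference between the two changes by 1.7 kcal/mol, from -1.6 kcal/mol to +0.1 kcal/mol.

For this class the count runs over 381 pairs, which draw on 354 reactions: the median sizes are 6.7 kcal/mol for the shift of a reaction energy and 0.5 kcal/mol for the change of a difference; in eight pairs out of ten the change stays at 1.1 kcal/mol or less; ranking is possible at B3LYP-D3(BJ)/def2-SVP for 298 pairs: at B3LYP-D3(BJ)/def2-TZVP the ranking comes out the same in 260, opposite in none, too close to call in 38; this pair was itself counted.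

If the pair is a new one of this class, carry the difference at B3LYP-D3(BJ)/def2-SVP over unchanged; eight times out of ten the difference at B3LYP-D3(BJ)/def2-TZVP lies within 1.1 kcal/mol of that; the lower member stays the lower in 260 of 298 pairs that can be ranked; the 0.5 kcal/mol of a difference compares with 6.7 kcal/mol for a reaction energy on its own: at least double; the 1.1 kcal/mol reflects how the differences scatter, not how accurate either level is.

Carried over unchanged, this pair's difference would be off by 1.7 kcal/mol, outside the 1.1 kcal/mol allowed; the ranking that can be given at B3LYP-D3(BJ)/def2-SVP, with the trifluoromethyl member lower, is too close to call at B3LYP-D3(BJ)/def2-TZVP.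

How often such an estimate holds was counted on some computed cases of the class; for further cases it may hold less often.

With the geometries unchanged, a better level, ωB97M-V/def2-TZVP, gives reaction energies of -72.4 kcal/mol for the cyanomethyl member and -72.9 kcal/mol for the trifluoromethyl member.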